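Start with the drawn molecules, the azide `CC(C)[N:3]=[N+:5]=[N-:1]` and the alkyne `COC[C:7]#[CH:8]`. On the azide, the isopropyl group sits on N3, at one end of the three-nitrogen chain. N5 stands in the middle with the formal plus charge, and N1 at the other end has the formal minus charge and carries no group at all. On the alkyne, C7 bears the methoxymethyl group and C8 bears a hydrogen and nothing else. The ether oxygen is one methylene away from C7. So each partner has one end with a group on it and one end without, and that gives two ways to line the molecules up.

One way is the substituted carbon at substituted nitrogen path, `CC(C)[N:3]=[N+:5]=[N-:1].COC[C:7]#[CH:8]>>COC[c:7]1[n:3](C(C)C)[n:5][n:1][cH:8]1`. Here N3-C7 and N1-C8 form, and the product is `COCc1cnnn1C(C)C`, with the isopropyl and methoxymethyl groups on neighbouring ring atoms. The other way is the substituted carbon at terminal nitrogen path, `CC(C)[N:3]=[N+:5]=[N-:1].COC[C:7]#[CH:8]>>COC[c:7]1[n:1][n:5][n:3](C(C)C)[cH:8]1`. Here N3-C8 and N1-C7 form, and the product is `COC[c:7]1[cH:8][n:3](C(C)C)[n:5][n:1]1`, with C8 standing between N3 and C7 in the ring. Each product is a five-membered ring of two carbons and three nitrogens. Each path makes two new carbon-nitrogen bonds, and the paths differ in which end meets which.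

A forecaster looking at these drawings would weigh two things. The forecaster mistook N1 for the more nucleophilic end of the azide and N3 for the more electrophilic one, whereas in an azide the substituted nitrogen is the nucleophilic end and the terminal nitrogen the electrophilic one. It reasoned that the methoxymethyl group would withdraw weakly and would make C8 the better acceptor. On that mistaken view of the azide, the pairing of N1 with C8 should have a slight electronic edge, but the forecaster judged that edge to be feeble. The forecaster reasoned that the methylene would insulate the ether oxygen from the triple bond. The forecaster expected that the isopropyl group on N3 and the methoxymethyl group on C7 would get in each other's way already at the transition state. It thought that the approach would be unobstructed with N1 meeting C7 and N3 meeting C8. The forecaster expected that the two effects would partly cancel and that the substituted carbon at terminal nitrogen path would have the lower barrier by a slim margin.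

In the calculation, the level is ωB97M-V/def2-TZVP//B3LYP-D3(BJ)/def2-SVP in the gas phase, the energies are given in electronic energy and a barrier is counted from the separated molecules, unless something else is named. On the order of the two barriers, the blind forecast that the substituted carbon at terminal nitrogen path would have the lower barrier does not hold: the barrier in electronic energy above the separated molecules at ωB97M-V/def2-TZVP//B3LYP-D3(BJ)/def2-SVP in the gas phase on the substituted carbon at substituted nitrogen path, 17.1 kcal/mol, is lower than that on the substituted carbon at terminal nitrogen path, 18.2 kcal/mol. As for the size of the gap, the blind forecast of 1.2 kcal/mol for the gap by which the substituted carbon at terminal nitrogen path would lie below the other, both barriers taken in electronic energy above the separated molecules at ωB97M-V/def2-TZVP//B3LYP-D3(BJ)/def2-SVP in the gas phase, came out 2.3 kcal/mol too large.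

Side by side, the barrier in electronic energy above the separated molecules at ωB97M-V/def2-TZVP//B3LYP-D3(BJ)/def2-SVP in the gas phase of the substituted carbon at substituted nitrogen path lies 1.1 kcal/mol below that of the substituted carbon at terminal nitrogen path. The substituted carbon at substituted nitrogen path is favoured over the substituted carbon at terminal nitrogen path, of the paths computed.

What do the two saddle points look like? In each, the reacting atoms form a five-membered ring. The next question is how far each new bond has come, and for this, bond orders are Wiberg bond orders in the IAO basis, at B3LYP-D3(BJ)/def2-SVP. Take the path with the two groups on neighbouring atoms. N3-C7 has covered 21% of the way to its product bond order at the transition state of the substituted carbon at substituted nitrogen path, and N1-C8 has covered 23% of the way to its product bond order. N1-C8 and N3-C7 are about equally far along at the transition state of the substituted carbon at substituted nitrogen path. Turning to the substituted carbon at terminal nitrogen path, N3-C8 has covered 23% of the way to its product bond order at the transition state of the substituted carbon at terminal nitrogen path, and N1-C7 has covered 20% of the way to its product bond order. N3-C8 and N1-C7 are about equally far along at the transition state of the substituted carbon at terminal nitrogen path. Looking at where on the way the saddle points stand, the transition state is early in both paths. Comparing one path with the other at this point, the two paths are about the same in the mean share of their change in bond order that the two forming bonds have made and the synchronicity, all at the transition state.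

What about the other end of each path, the two drawn rings? The reaction energy in electronic energy between the separate, relaxed molecules of the two sides at ωB97M-V/def2-TZVP//B3LYP-D3(BJ)/def2-SVP in the gas phase on the substituted carbon at terminal nitrogen path, -76.3 kcal/mol, and that on the substituted carbon at substituted nitrogen path, -77.1 kcal/mol, are about the same.

One last look goes to the barriers from the method that built the geometries. The barrier in electronic energy above the separated molecules at B3LYP-D3(BJ)/def2-SVP in the gas phase on the substituted carbon at terminal nitrogen path, 12.5 kcal/mol, is higher than that on the substituted carbon at substituted nitrogen path, 10.2 kcal/mol.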